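`C[C:10](=[O:5])[C:4](c1ccccn1)=[C:6]=[O:7].C[C:2](C(F)(F)F)=[O:1]>>C[C:10]1=[C:4](c2ccccn2)[C:6](=[O:7])[O:1][C@:2](C)(C(F)(F)F)[O:5]1`

`C[C:10](=[O:5])[C:4](c1ccco1)=[C:6]=[O:7].C[C:2](C(F)(F)F)=[O:1]>>C[C:10]1=[C:4](c2ccco2)[C:6](=[O:7])[O:1][C@:2](C)(C(F)(F)F)[O:5]1`

The pair shown is made of two reactions of a single class: from left to right as drawn, a [4+2] cycloaddition of an alpha-oxoketene with a carbonyl compound to a 1,3-dioxin-4-one each time.

One swap between the structures: the group on C4 is a 2-pyridyl ring in the 2-pyridyl member and a 2-furyl ring in the 2-furyl member. Pyridyl means a six-membered ring with one nitrogen. Furyl means a five-membered ring with one oxygen.

Left-hand side, both members: two molecules, the alpha-oxoketene and a ketone carrying a methyl and a trifluoromethyl group. In the alpha-oxoketene, C4 is bonded to the acetyl carbon C10, which holds O5, and to the ketene carbon C6, which holds O7. In the ketone, C2 is double-bonded to O1.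

Right-hand side, both members: one molecule, with a six-membered ring holding two oxygens. Ring path, to keep it straight: O5, C10, C4, C6, O1, C2, back to O5.

Bond changes, the same in both members. Two bonds form: O5-C2 and C6-O1. C10-C4 rises to a double bond. O5-C10 drops to a single bond, C4-C6 drops to a single bond, and C2-O1 drops to a single bond. No bond breaks outright.

The changed group sits on C4 on both sides, directly on an atom whose bonds change. C4 lies between C10 and C6 in the alpha-oxoketene and again in the new ring.

Two reaction energies within 1.0 kcal/mol of each other are too close to call; otherwise the more negative one is named as the lower; the level B3LYP-D3(BJ)/def2-SVP and electronic energy are common to the four reaction energies; one definition serves both members: right-hand side less left-hand side, taken between the separate, relaxed molecules of the two sides; structures are not part of the comparison: reactants and products are the gas-phase ones in both media.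

In the gas phase the 2-pyridyl member shows a reaction energy of -30.8 kcal/mol, the 2-furyl member one of -34.8 kcal/mol; the two differ by 4.0 kcal/mol, with the 2-furyl member the lower.

In a conductor-like polarizable continuum model of toluene the reaction energy of the 2-pyridyl member is -29.5 kcal/mol and that of the 2-furyl member -33.2 kcal/mol; the difference comes to 3.7 kcal/mol, and the lower value belongs to the 2-furyl member.

Run the 2-furyl member's reaction forwards and the 2-pyridyl member's backwards, on paper: the energy of that exchange is the 2-furyl member's reaction energy less the 2-pyridyl member's.

From the gas phase to the conductor-like model of toluene, +1.3 kcal/mol is the shift of the 2-pyridyl member's reaction energy and +1.6 kcal/mol that of the 2-furyl member's; the difference reads -4.0 kcal/mol in the gas phase and -3.7 kcal/mol in the conductor-like model of toluene and so changes by 0.3 kcal/mol.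

In this class, where 824 pairs of 468 reactions are counted, the median shift of a reaction energy is 0.9 kcal/mol in size, the median change of a difference 0.3 kcal/mol; eight in ten differences change by 0.6 kcal/mol or less; ranking is possible in the gas phase for 551 pairs: in the conductor-like model of toluene the ranking comes out the same in 524, opposite in none, too close to call in 27; this pair is part of that count.

For one more pair from the class, estimate the difference in the conductor-like model of toluene by the one in the gas phase; eight times out of ten the two lie within 0.6 kcal/mol; the lower member stays the lower in 524 of 551 pairs that can be ranked; one reaction energy alone shifts by 0.9 kcal/mol in the median, at least double the 0.3 kcal/mol of a difference; whether the continuum model is right in itself, these counts do not say.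

This pair: a change of 0.3 kcal/mol in the difference, within the 0.6 kcal/mol that covers eight pairs in ten; and the 2-furyl member keeps the lower reaction energy from the gas phase to the conductor-like model of toluene.

How often such an estimate holds was counted on some computed cases of the class; for further cases it may hold less often.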